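Which groups sit at the reacting atoms of `[H]/N=[C:9](/[NH2:5])[CH:6](C)[C:8]#N>>C[CH:6]=[C:9]=N.N#[C:8][NH2:5]`? C9 is the amidine carbon, bearing the amino nitrogen N5 and an imine nitrogen with its hydrogen. Its neighbour C6 bears a methyl group, a hydrogen and the cyano group, whose carbon is C8.

A carbon-nitrogen bond forms, a carbon-carbon bond breaks, a carbon-nitrogen bond breaks and a carbon-carbon single bond becomes a double bond: this pattern the step shares with the other members of its class, steps that start from one molecule, all from two public data sets, all recomputed alike. The class takes in which changing bonds share an atom and leaves out all else in a structure; in size the members go up to 10 non-hydrogen atoms.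

How do N5 and C8 stand to each other in the reactant? They are unbonded: N5 sits on C9 and C8 sits on C6, and a single bond joins C6 and C9.

Which bonds change? N5-C8 forms, which gives the amino nitrogen a bond to the cyano carbon. C9-N5 breaks, so the amino nitrogen is lost from the amidine carbon. C6-C8 breaks, so the cyano group is lost from C6. C6-C9 rises to a double bond.

Where do the reacting atoms meet? At the saddle point C6, C8, N5 and C9 form a ring of four atoms.

What comes out? Two molecules: the ketenimine `C[CH:6]=[C:9]=N`, in which C9 bears two double bonds, one to C6 and one to its imine nitrogen, and cyanamide `N#[C:8][NH2:5]`, in which the cyano carbon C8 bears the amino group.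

On geometries from B3LYP-D3(BJ)/def2-SVP throughout: electronic energies in the gas phase, with barriers from the minimum at the reactant end of the path.

-0.6 kcal/mol: by so much this step's barrier moves from B3LYP/def2-SVP, 92.7 kcal/mol, to B3LYP-D3(BJ)/def2-SVP, 92.1 kcal/mol. Of its class 419 steps are computed alike: for them that move has a median of -0.5 kcal/mol, and eight of ten lie between -1.5 kcal/mol and +0.1 kcal/mol: this step lies inside that span. The class's median move is small, -0.5 kcal/mol, so it is the allowance that counts; what carries over to a next step computed alike is the barrier at B3LYP/def2-SVP plus the class's median, with an allowance of 1.0 kcal/mol, as an estimate of the barrier at B3LYP-D3(BJ)/def2-SVP: it held in eight of ten or more of these steps. For this step the sum of 92.7 kcal/mol and the median is 92.2 kcal/mol; the barrier at B3LYP-D3(BJ)/def2-SVP is 92.1 kcal/mol, 0.1 kcal/mol away, within the allowance; without the median the distance is 0.6 kcal/mol. This step is itself among the 419 steps counted.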